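Look at the reaction as drawn and ask what sits on the reacting atoms: `N#CC[C:4](CC#N)=[C:6]=O.C[C:1]#[CH:2]>>C[C:1]1=[CH:2][C:4](CC#N)(CC#N)[C:6]1=O`. The step drawn here, read from left to right, is a [2+2] cycloaddition of a ketene with an alkyne to a cyclobutenone. What does the ketene carry? C4 bears two cyanomethyl groups, each a methylene carbon with a cyano group at its end, and C4 is doubly bonded to C6, the carbon that also holds the oxygen in a double bond. And the alkyne? You are looking at propyne: C1 carries the methyl group, C2 carries a hydrogen, and a triple bond joins them. Which bonds must form? C4 bonds to C2 in the new bond C4-C2, and C6 bonds to C1 in the new bond C6-C1. C4-C6 drops to a single bond. C1-C2 is drawn as a double bond in the product. What do you find at C6 in the product? A ketone carbonyl, flanked by C4 and C1 in a four-membered ring. You count four carbon neighbours on C4 there.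

As its zero a barrier has the separated molecules; every structure stays as optimised in the gas phase; a solvent model changes the energy alone; the barriers told here are electronic energies, all at B3LYP-D3(BJ)/def2-SVP. This step's barrier stands at 18.7 kcal/mol in the gas phase and at 18.4 kcal/mol in a conductor-like polarizable continuum model of acetonitrile, and the shift is -0.3 kcal/mol. In the class as counted, 99 steps, the barrier shifts by a median of -1.7 kcal/mol, in eight of ten steps by -3.1 kcal/mol to -0.4 kcal/mol; this step belongs to those counted and lies above that span. Turning to a further step of this class, its barrier in the gas phase less 1.7 kcal/mol stands for the one in the conductor-like model of acetonitrile, in most cases within 1.4 kcal/mol, the span's greatest distance from the median; the margin is as wide as the shift scatters in the class and says nothing of a model's accuracy; the margin of this class is larger than half of its median shift (1.4 kcal/mol against 1.7 kcal/mol): in eight of ten counted steps the barrier shifts the same way, by -3.1 kcal/mol at one end and -0.4 kcal/mol at the other, so the class gives the direction and not the size. Worked through for this step, 18.7 kcal/mol less 1.7 kcal/mol equals 17.0 kcal/mol; the barrier computed in the conductor-like model of acetonitrile is 18.4 kcal/mol, a distance of 1.4 kcal/mol, inside the margin; the barrier in the gas phase, left as it is, lies 0.3 kcal/mol from the value computed in the conductor-like model of acetonitrile: nearer than the rule's estimate; a step past the span's end nearer the median may still be inside the margin, which goes by the longer side.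

How often such an estimate holds was counted on some computed cases of the class; for further cases it may hold less often.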